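`C[CH:5]=[C:4]=O.CC(C)[CH:2]=[O:7]>>CC(C)[C@H:2]1[C@@H:5](C)[C:4](=O)[O:7]1`

`C[CH:5]=[C:4]=O.COC[CH:2]=[O:7]>>COC[C@H:2]1[C@@H:5](C)[C:4](=O)[O:7]1`

The two reactions shown share their class: either one, taken from left to right as drawn, is a [2+2] cycloaddition of a ketene with a carbonyl compound to a beta-lactone.

One change separates the two drawings: an isopropyl group in the isopropyl member, a methoxymethyl group in the methoxymethyl member. Left-hand side, in both members: two separate molecules. One is a ketene, with C5 carrying a methyl group and double-bonded to C4. The other is an aldehyde, with its C2-O7 double bond. Right-hand side: one molecule, a beta-lactone, whose ring has four atoms. New on this side are two bonds, C5-C2 and C4-O7. C5-C4 drops to a single bond, and C2-O7 drops to a single bond, so neither of these double bonds remains. The changed group sits on C2, on the aldehyde carbon on the left and on the ring carbon on the right, so it stands directly on an atom whose bonds change.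

The structures of reactants and products were optimised once, at B3LYP-D3(BJ)/def2-SVP, and both levels use them; lower means further towards the negative; at 1.0 kcal/mol or less apart, two reaction energies are too close to call; one definition serves both members: right-hand side less left-hand side, taken between the separate, relaxed molecules of the two sides; the reaction energies compared are electronic ones, for the gas phase.

At B3LYP/def2-SVP the isopropyl member shows a reaction energy of -27.5 kcal/mol, the methoxymethyl member one of -30.8 kcal/mol; the two differ by 3.3 kcal/mol, with the methoxymethyl member the lower.

At B3LYP-D3(BJ)/def2-SVP, -33.2 kcal/mol is computed as the reaction energy of the isopropyl member, -35.5 kcal/mol as that of the methoxymethyl member, so that the methoxymethyl member lies 2.3 kcal/mol lower.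

The difference, the methoxymethyl member's reaction energy less the isopropyl member's, is what a formal exchange would cost or give: the methoxymethyl member's reaction forwards together with the isopropyl member's backwards.

The step from B3LYP/def2-SVP to B3LYP-D3(BJ)/def2-SVP changes the reaction energy of the isopropyl member by -5.7 kcal/mol and that of the methoxymethyl member by -4.7 kcal/mol: the difference goes from -3.3 kcal/mol to -2.3 kcal/mol, a change of 1.0 kcal/mol.

For 461 pairs from 357 reactions of the class, 0.9 kcal/mol is the median size of a difference's change, 5.4 kcal/mol that of a reaction energy's shift; in eight pairs out of ten the change is 1.5 kcal/mol or less; a lower member is named at B3LYP/def2-SVP in 396 pairs; at B3LYP-D3(BJ)/def2-SVP that member stays lower in 379, gives way in none, and the call is too close in 17; this pair was itself counted.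

If the pair is a new one of this class, take the difference at B3LYP-D3(BJ)/def2-SVP to be its value at B3LYP/def2-SVP: within 1.5 kcal/mol of that value eight times out of ten; in 379 of the 396 ranked pairs the lower member stays the same; one reaction energy alone shifts by 5.4 kcal/mol in the median, at least double the 0.9 kcal/mol of a difference; the accuracy of either level is not what these counts test.

The rule, applied to this pair, misses by 1.0 kcal/mol, within the 1.5 kcal/mol allowed; the methoxymethyl member stays the lower member, at B3LYP/def2-SVP and at B3LYP-D3(BJ)/def2-SVP.

How often such an estimate holds was counted on some computed cases of the class; for further cases it may hold less often.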